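On seeing `C=[C:6]([CH:7]=[O:8])[C:4](=O)O` and `C=[C:6]=[CH:7][O:8][C:4](=O)O`, the forecaster thought of the carboxyl carbon C4 bridging two atoms of the enal fragment at one moment. The drawn structures set the task. C4 leaves C6 and ends up on O8, so C4-C6 breaks and C4-O8 forms. C7-O8 drops to a single bond, and C7-C6 rises to a double bond. The reacting atoms C4, C6, C7 and O8 then make up a ring of four atoms at the transition state.

How hard would such a migration be? The forecaster reasoned that a shift through four centres is electronically disfavoured. It reasoned that C4 has no vacant orbital to offer and that its carbonyl group could assist only weakly. The bond to be broken was thought to be a strong one between carbons. The forecaster judged that the cumulated product would cost energy, and it expected a high barrier from this and from the four-centre topology. For the geometry, the forecaster argued that the new bond to oxygen should be fairly well developed while the old bond to carbon should be considerably stretched. It guessed that the forming bond would be the slightly shorter of the two. For the position of the transition state along the path it guessed central.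

What has to be known first is the geometry of the saddle point. The bond that is given up starts with C4-C6 measuring 1.50 Å at the reactant end of the path, and the optimised structure has C4-C6 measuring 2.03 Å at the transition state. The forecast of 2.05 Å for C4-C6 is 0.02 Å longer than the calculated value and counts as a hit. Where does the oxygen stand by then? The same structure shows C4-O8 measuring 1.64 Å, on the way to C4-O8 measuring 1.35 Å at the product end of the path. On this distance, the blind forecast of 1.95 Å for C4-O8 at the transition state is 0.31 Å longer than the calculated value.

Lengths alone do not tell how much bonding is present, and for that a definition is needed: by bond order is meant the Wiberg bond order in the IAO basis, by charge the IAO charge, at B3LYP-D3(BJ)/def2-SVP. With it the saddle point carries a C4-O8 bond order of 0.58 at the transition state and a C4-C6 bond order of 0.39. The two bonds of the enal fragment that only change their order show a C7-C6 bond order of 1.41 and a C7-O8 bond order of 1.38. How far along is the change as a whole? In the calculation, the two forming and breaking bonds have made 58% of their change in bond order on average, and the path has a single stage. As to the position, the blind forecast that the transition state would be central holds: the transition state is central.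

What remains is the height, and an energy needs its convention: energies are given in electronic energy at ωB97M-V/def2-TZVP//B3LYP-D3(BJ)/def2-SVP in the gas phase, unless something else is named, and a barrier is counted from the minimum at the reactant end of the path. Between the two ends the calculation finds a reaction energy of 24.7 kcal/mol in electronic energy between the minima at the two ends of the path at ωB97M-V/def2-TZVP//B3LYP-D3(BJ)/def2-SVP in the gas phase. The climb to the four-atom ring comes out as a barrier in electronic energy above the minimum at the reactant end of the path at ωB97M-V/def2-TZVP//B3LYP-D3(BJ)/def2-SVP in the gas phase that comes to 73.8 kcal/mol. The blind forecast of 48.0 kcal/mol for the barrier in electronic energy above the minimum at the reactant end of the path at ωB97M-V/def2-TZVP//B3LYP-D3(BJ)/def2-SVP in the gas phase lies 25.8 kcal/mol under the calculated value.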